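Across `C=C/[CH:4]=[N+:1](/C)[O-:8].COC(=O)C[C:2]#[CH:9]>>C=C[C@@H:4]1[N:1](C)[O:8][C:2](CC(=O)OC)=[CH:9]1`, two bonds have to be made: C4-C9, from the carbon end of the nitrone to the hydrogen-bearing end of the alkyne, and O8-C2, from the oxygen of the nitrone to the inner carbon of the alkyne. In the same step C4-N1 drops to a single bond and the triple bond C9-C2 becomes a double bond, while no bond breaks outright. One molecule is a nitrone: N1 carries a formal positive charge and a methyl group, and O8, singly bonded to N1, carries the formal negative charge. C4 bears one hydrogen and a vinyl group. The other molecule is a terminal alkyne: C9 bears a hydrogen, and C2 bears a methylene group that leads on to a methyl ester. The product carries a new ring of five atoms. Neither formal charge remains in it: N1 is a neutral nitrogen, and O8 now links N1 to C2. C4 is a stereocentre, drawn as a single configuration, and bears C9 as its new neighbour.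

Of this reaction's class 55 reactions are computed by us and summarised on a card (the numbers of one class's reactions, counted together); each is, as drawn, a 1,3-dipolar cycloaddition of a nitrone to an alkyne; without exception they pair a nitrone with a terminal alkyne; for each the path counted is the one that bonds the substituted carbon of the alkyne to the oxygen end of the dipole. A barrier counts from the separated molecules; all energies are electronic, at ωB97M-V/def2-TZVP//B3LYP-D3(BJ)/def2-SVP in the gas phase. The barriers on the card centre on a median of 10.6 kcal/mol and, for eight of ten, stay between 8.0 kcal/mol and 12.7 kcal/mol. As an estimate for a member left out, the median of the others has a mean absolute error of 1.5 kcal/mol; for 67% of the members it lies within two kcal/mol. Without this reaction in the count the card's median, its estimate, is 10.5 kcal/mol. This reaction's own calculation finds a barrier of 11.3 kcal/mol. The range of eight in ten of the card's barriers has this one inside it. At 0.8 kcal/mol too low, the estimate's miss is smaller than the card's mean error of 1.5 kcal/mol. At the saddle point, C4-C9 measures 2.13 Å to 2.20 Å in eight of ten of the card's reactions, 2.16 Å by the card's estimate and 2.17 Å in the calculation; O8-C2 measures 2.07 Å to 2.24 Å in eight of ten of the card's reactions, 2.16 Å by the card's estimate and 2.06 Å in the calculation.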